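Let us put the two structures side by side on the board. On the left we have `C[C:9](C[CH:3]=[O:7])([NH2:2])[CH2:1]O`, on the right `[H]/[N:2]=[C:9](\C)C[CH:3]([OH:7])[CH2:1]O`. We read the left one slowly. C9 is a carbon with four neighbours that are not hydrogen: a methyl group, the nitrogen N2, the carbon C1 that bears a hydroxyl group, and a methylene group that leads on to the aldehyde carbon C3. O7 is the aldehyde oxygen, and H2 is one of the hydrogens on N2.

Now the right one. C1 has left C9 and sits on C3. H2 has left N2 and sits on O7. In terms of bonds, C9-C1 breaks and N2-H2 breaks, while C1-C3 forms and O7-H2 forms. In the drawings C9-N2 rises to a double bond, and C3-O7 drops to a single bond. We go from an amino aldehyde to an imine that carries two hydroxyl groups, in one step, and the reacting atoms form a ring of six atoms at the saddle point.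

How high is the climb for such a reshuffling, and what can we say about it from relatives alone? For that we need a group of relatives and a clear statement of what makes them one.

The class is defined by the bonds that form, break and change their bond order (C1-C3 and O7-H2 form, C9-C1 and N2-H2 break, and C9-N2 and C3-O7 change their bond order), by one reactant molecule and by the RGD1 data set, computed anew at B3LYP-D3(BJ)/def2-SVP; nothing else is shared by rule. The numbers of the class are counted over 47 of the reactions of this class from the RGD1 data set that we have computed anew, each with a path of our own that joins its two ends.

A word on bookkeeping: barriers are counted from the minimum at the reactant end of the path; unless something else is named they are given in electronic energy, in the gas phase, at ωB97M-V/def2-TZVP//B3LYP-D3(BJ)/def2-SVP.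

How closely does this card hit its own members? Over them the count comes out as a mean absolute error of 12.1 kcal/mol for the card's own estimate of the barrier in electronic energy (the median of the other members), each member left out in turn. We keep that number on the edge of the board. The anchor itself is a median barrier of the class of 69.4 kcal/mol in electronic energy above the minimum at the reactant end of the path. Beside it stands a median reaction energy of the class of 20.3 kcal/mol in electronic energy.

What does that say for our amino aldehyde? Here the class card's estimate of 69.5 kcal/mol for the barrier in electronic energy above the minimum at the reactant end of the path at ωB97M-V/def2-TZVP//B3LYP-D3(BJ)/def2-SVP in the gas phase, made without this reaction, came out 0.1 kcal/mol too high. For the case itself the calculation finds a barrier of 69.4 kcal/mol in electronic energy above the minimum at the reactant end of the path at ωB97M-V/def2-TZVP//B3LYP-D3(BJ)/def2-SVP in the gas phase. The two ends of its path are separated by a reaction energy of 1.2 kcal/mol in electronic energy between the minima at the two ends of the path at ωB97M-V/def2-TZVP//B3LYP-D3(BJ)/def2-SVP in the gas phase.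

Now to the geometry of the saddle point, bond by bond. For the new carbon-carbon bond the card offers a median C1-C3 length of 1.97 Å at the transition states of the class and a 10th-percentile C1-C3 length of 1.75 Å. For the new bond from oxygen to hydrogen it spans a 10th-percentile O7-H2 length of 1.07 Å and a 90th-percentile O7-H2 length of 1.73 Å.

How do the length estimates do for our case? Among the forming bonds, the class card's estimate of 1.97 Å for C1-C3 at the transition state, made without this reaction, came out 0.14 Å too short, and the class card's estimate of 1.57 Å for O7-H2 at the transition state, made without this reaction, came out 0.16 Å too short. Among the breaking bonds, the class card's estimate of 2.38 Å for C9-C1 at the transition state, made without this reaction, came out 0.07 Å too short, and the class card's estimate of 1.08 Å for N2-H2 at the transition state, made without this reaction, came out 0.03 Å too long. The optimised saddle point itself has lengths of 2.11 Å for C1-C3 and 1.73 Å for O7-H2 and 2.45 Å for C9-C1 and 1.05 Å for N2-H2 at the transition state.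

Which of the four changes has come furthest there? To speak of progress we need a yardstick: bond orders are Wiberg bond orders in the IAO basis, at B3LYP-D3(BJ)/def2-SVP. On the carbon side, at the transition state, C1-C3 is less advanced than C9-C1. Between the carbon shift and the hydrogen transfer, at the transition state, O7-H2 is less advanced than C1-C3. Within the hydrogen transfer, at the transition state, N2-H2 and O7-H2 are about equally far along. As for the place of the saddle point on the path, this is an early transition state.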